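`N[c:2]1o[cH:6][c:9](N)[cH:5]1`

Student: What happens to the ring closure of this aminofuran when the group on C9 is changed from methyl to amino?

Start with the bonds. One new bond, C2-C6, forms across the furan ring, joining the two carbons that flank the ring oxygen, and with that oxygen they make up the ring of three atoms at the transition state. In the drawing, C2-C5 drops to a single bond, C9-C5 rises to a double bond, and C9-C6 drops to a single bond. The amino member reads `N[c:2]1o[cH:6][c:9](N)[cH:5]1>>N[C@@:2]12O[C@@H:6]1[C:9](N)=[CH:5]2` and the methyl member reads `C[c:9]1[cH:6]o[c:2](N)[cH:5]1>>C[C:9]1=[CH:5][C:2]2(N)O[CH:6]21`.

The only thing changed is the group on C9. C9 itself takes no part in the new bond. It is joined directly to C6, one end of that bond, and it sits in two of the bonds whose order changes. The amino group on C2 is there in both members.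

That leaves several questions. How high is each barrier? How far has C2-C6 come at each transition state? What charge sits on its two ends? Where does each step end?

A word on conventions: energies are given in electronic energy at ωB97M-V/def2-TZVP//B3LYP-D3(BJ)/def2-SVP in the gas phase, unless something else is named, and a barrier is counted from the minimum at the reactant end of the path. For the barriers, the calculation finds that going from the methyl member to the amino member lowers the barrier in electronic energy above the minimum at the reactant end of the path at ωB97M-V/def2-TZVP//B3LYP-D3(BJ)/def2-SVP in the gas phase by 10.7 kcal/mol, from 85.8 kcal/mol to 75.1 kcal/mol.

Now look at each transition state. For what comes next, by bond order is meant the Wiberg bond order in the IAO basis, by charge the IAO charge, at B3LYP-D3(BJ)/def2-SVP. The bond to ask about is C2-C6, the one being made. On its progress, the share of its change in bond order that C2-C6 has made at the transition state of the methyl member, 40%, is smaller than that at the transition state of the amino member, 47%. As for the place of the saddle point on the path, the transition state is central in both members.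

Next, the charges on the two ends of that bond. C6 is the end joined to C9. There, the charge on C6 at the transition state of the methyl member, -0.21 e, is more positive than that at the transition state of the amino member, -0.24 e. C2 is the other end and carries the same amino group in both members. At that atom, the charge on C2 at the transition state of the methyl member, 0.44 e, and that at the transition state of the amino member, 0.42 e, are about the same.

What remains is where the step ends. The product holds the three-membered ring with oxygen, fused to a ring of four carbons. In the computed energies of the end points, the reaction energy in electronic energy between the minima at the two ends of the path at ωB97M-V/def2-TZVP//B3LYP-D3(BJ)/def2-SVP in the gas phase for the methyl member, 64.0 kcal/mol, is higher than that for the amino member, 57.9 kcal/mol.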